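`COc1ccccc1[C@@:4]1(C)[CH2:7][C:9](=O)[N:6]1C`

Read the groups off the drawing: the nitrogen N6 carries a methyl group, C7 is a plain methylene, C9 is the carbonyl carbon, and C4 is a quaternary stereocentre bearing a methyl group and an aryl ring whose methoxy group stands ortho to C4. The reaction is written `COc1ccccc1[C@@:4]1(C)[CH2:7][C:9](=O)[N:6]1C>>COc1ccccc1[C:4](C)=[CH2:7].C[N:6]=[C:9]=O`. As drawn, from left to right, this step is a [2+2] cycloreversion of a beta-lactam to an alkene and an isocyanate. On the left stands one molecule, `COc1ccccc1[C@@:4]1(C)[CH2:7][C:9](=O)[N:6]1C`, a beta-lactam: a four-membered ring with an amide built into it. On the right stand two molecules, the alkene `[CH2:7]=[C:4](C)c1ccccc1OC` and methyl isocyanate `C[N:6]=[C:9]=O`. Two bonds break, C7-C9 and C4-N6. The product side joins no pair of atoms that was unjoined on the left: the changes there are in bonds that were single in the ring. C7-C4 rises to a double bond, with C4 as the substituted end of the alkene and C7 as its methylene end. N6-C9 rises to a double bond, and C9 becomes the middle carbon of the isocyanate, between N6 and the oxygen. C4 is a stereocentre on the left only; on the right the drawing gives it no stereo mark. The split divides the atoms by kind: the carbon pair C4 and C7 goes with the aryl ring, and the amide pair N6 and C9 goes with the carbonyl oxygen. Eleven non-hydrogen atoms end up in the alkene and four in the isocyanate. Each reaction energy is the difference between the separate, relaxed molecules of the two sides: what the product side has, less what the reactant side has; in this class one molecule becomes two; energies, geometries and harmonic frequencies alike come from B3LYP-D3(BJ)/def2-SVP, gas phase; the free energies refer to 298.15 K and to ideal gases at 1 atm each; by the entropy term is meant minus the temperature times the step's change of entropy: plus where entropy falls, minus where it rises. This step has an electronic reaction energy of 19.3 kcal/mol; in free energy it stands at 1.1 kcal/mol: a correction of -18.2 kcal/mol. The entropy term, taken alone, is -15.8 kcal/mol: parting one molecule into two turns vibration into translation and rotation; the rest of the correction, -2.4 kcal/mol, is zero-point energy and thermal enthalpy. Taking every class together, over 8,900 computed steps in which one molecule becomes two, none larger than 27 non-hydrogen atoms, the corrections centre on a median of -15.2 kcal/mol, with four in five between -17.1 kcal/mol and -13.4 kcal/mol; without a class to go by, the rule by the count of molecules gives the estimate: the electronic reaction energy less 15.2 kcal/mol, with a margin of 1.9 kcal/mol. That margin comes from the steps counted, most of which lose a small molecule, and does not hold for every class: many steps that split a molecule take off about 18 kcal/mol. In this class by itself 46 steps are counted: a median correction of -16.8 kcal/mol, with four in five from -17.9 kcal/mol to -16.2 kcal/mol; this step lies under that range. Knowing the class sharpens the estimate: take 16.8 kcal/mol off the electronic reaction energy of a further step to reach the one in free energy, margin 1.1 kcal/mol (that range's widest reach from the median: at least four in five of the counted corrections are inside that margin); both margins are on the correction between the two kinds of energy, neither on the level's own error. On this step, by the count of molecules alone, 19.3 kcal/mol less 15.2 kcal/mol gives 4.1 kcal/mol, which lies 3.0 kcal/mol from the computed 1.1 kcal/mol: outside the count's margin of 1.9 kcal/mol. By the class's median, 19.3 kcal/mol less 16.8 kcal/mol, the estimate for this step is 2.5 kcal/mol: a gap of 1.4 kcal/mol to the computed 1.1 kcal/mol, outside the class's margin of 1.1 kcal/mol; of the two the class's rule lands nearer.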